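The forecaster's first thought on seeing `C[C:6]1(C)[C:3](=O)[O:7][C@H:1]1c1cccc(C(F)(F)F)c1>>C[C:6](C)=[CH:1]c1cccc(C(F)(F)F)c1.O=[C:3]=[O:7]` was of the aryl ring on C1. It reasoned that positive character building at C1 as C1-O7 stretches would spread into that ring, while the departing fragment would hold negative character on O7 and the carbonyl oxygen.

As drawn, from left to right, this step is a loss of carbon dioxide from a beta-lactone ([2+2] cycloreversion to an alkene).

The four-membered ring as drawn is made of C1, O7, C3 and C6. C1 carries the aryl ring, with the trifluoromethyl group at the meta position, and C6 carries two methyl groups. C3 carries the carbonyl oxygen. C6-C3 and C1-O7 break, C6-C1 rises to a double bond, and O7-C3 rises to a double bond in the carbon dioxide that leaves.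

The forecaster judged that the trifluoromethyl group would weaken the help from the aryl ring and would push the barrier somewhat higher. The forecaster thought that the two methyl groups on C6 would stabilize the new alkene and would bring the barrier down a little. The forecaster argued that carbon dioxide should be an excellent fragment to lose. From these effects it guessed a single figure for the barrier. The forecaster expected C1-O7 to be well stretched at the transition state and C6-C3 to be less extended. The forecaster concluded that a strongly exothermic step should have no very late transition state. It reasoned that both bonds would be only partly broken at that point and that the carbon dioxide would still be bent, so the transition state should be central.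

What do the optimised structures give for the two breaking bonds? The carbon-carbon bond of the ring opens with a C6-C3 distance of 1.53 Å at the reactant end of the path and reaches a C6-C3 distance of 1.75 Å at the transition state. The forecast of 1.85 Å for C6-C3 is 0.10 Å longer than the calculated value and counts as a hit.

The carbon-oxygen bond of the ring starts with a C1-O7 distance of 1.46 Å at the reactant end of the path and reaches a C1-O7 distance of 2.22 Å at the transition state. The forecast of 2.05 Å for C1-O7 is 0.17 Å shorter than the calculated value.

How high is the climb to that structure, and where does the step end? What follows is enthalpy at M06-2X/def2-TZVP on geometries from B3LYP-D3(BJ)/def2-SVP in the gas phase wherever nothing else is named, with each barrier counted from the minimum at the reactant end of the path. Across the whole step the calculation has a -15.7 kcal/mol reaction energy in enthalpy between the minima at the two ends of the path at M06-2X/def2-TZVP//B3LYP-D3(BJ)/def2-SVP in the gas phase. The barrier was worked out with several functionals on one set of geometries. On the geometries optimised at B3LYP-D3(BJ)/def2-SVP, the saddle point's and those of the minima on both sides, the barrier in enthalpy above the minimum at the reactant end of the path in the gas phase comes to 36.2 kcal/mol at B3LYP-D3(BJ)/def2-SVP, 35.2 kcal/mol at B3LYP-D3(BJ)/6-31G(d), 39.2 kcal/mol at PBE0-D3(BJ)/def2-TZVP, 42.8 kcal/mol at ωB97M-V/def2-TZVP and 43.3 kcal/mol at M06-2X/def2-TZVP. The blind forecast of 37.0 kcal/mol for the barrier in enthalpy above the minimum at the reactant end of the path at M06-2X/def2-TZVP//B3LYP-D3(BJ)/def2-SVP in the gas phase lies 6.3 kcal/mol under the calculated value.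

Four more figures bear on that climb. Going from the gas phase to a conductor-like polarizable continuum model of toluene at B3LYP-D3(BJ)/def2-SVP, in electronic energy, lowers the barrier, counted from the reactant at its lowest located minimum, by 2.2 kcal/mol, and going from the gas phase to the SMD (solvation model based on density) continuum model of toluene at B3LYP-D3(BJ)/def2-SVP, in electronic energy, lowers the barrier, counted from the reactant at its lowest located minimum, by 1.7 kcal/mol. Going from the gas phase to a conductor-like polarizable continuum model of acetonitrile at B3LYP-D3(BJ)/def2-SVP, in electronic energy, lowers the barrier, counted from the reactant at its lowest located minimum, by 4.3 kcal/mol, and going from the gas phase to the SMD (solvation model based on density) continuum model of acetonitrile at B3LYP-D3(BJ)/def2-SVP, in electronic energy, lowers the barrier, counted from the reactant at its lowest located minimum, by 3.9 kcal/mol.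

Next comes the state of the bonds at the top of the climb. By bond order is meant the Wiberg bond order in the IAO basis, by charge the IAO charge, at B3LYP-D3(BJ)/def2-SVP. The bond order of C1-O7 at the transition state, 0.17, is smaller than that of C6-C3, 0.59. The two bonds on their way to double bonds come in with a bond order of 1.19 for C6-C1 at the transition state and a bond order of 1.49 for O7-C3.

Set against the start and end of the step, the breaking bonds look like this. C6-C3 stands at 36% of its change in bond order, and C1-O7 stands at 81% of its change in bond order. On average the two breaking bonds stand at 58% of their change in bond order. The structure carries a synchronicity of 0.61 at the transition state. Along the path C1-O7 changes before C6-C3, and the path runs in one stage. The blind forecast that the transition state would be central holds: the transition state is central.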